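Student: What happens to the atoms when nitrous oxide adds to this alkyne, and how high is the climb?

Tutor: Let us take it patiently and begin at the reactant end of the path, where every bond is still as drawn. Here is the reaction, with the reacting atoms labelled: `[N-:1]=[N+:6]=[O:4].C[C:8]#[C:7]Cc1ccccc1>>C[c:8]1[o:4][n:6][n:1][c:7]1Cc1ccccc1`. The step drawn here, read from left to right, is a 1,3-dipolar cycloaddition of nitrous oxide to an alkyne.

Look at the left side. In `[N-:1]=[N+:6]=[O:4]` three atoms stand in a chain: N1 at one end, N6 in the middle, O4 at the other end. N6 carries the formal positive charge and N1 the formal negative charge. N6 is the only atom that N1 and O4 are bonded to. In `C[C:8]#[C:7]Cc1ccccc1` the triple bond joins C8 and C7. C8 bears a methyl group; C7 bears a methylene group, and that methylene group carries a phenyl ring.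

Now the right side. In `C[c:8]1[o:4][n:6][n:1][c:7]1Cc1ccccc1` the chain and the two alkyne carbons have become one ring of five atoms, running C8, O4, N6, N1, C7 and back to C8. The methyl group is still on C8, and the methylene group with its phenyl ring is still on C7. Reading the two sides against each other, two bonds form: O4-C8 and N1-C7. Each joins one end of the chain to one alkyne carbon. O4 goes to the carbon with the methyl group, N1 to the carbon with the methylene group.

Two conventions come next, so that the numbers can be read. Energies are given in electronic energy at B3LYP-D3(BJ)/def2-SVP in the gas phase and a barrier is counted from the complex of the two partners, unless something else is named. By bond order is meant the Wiberg bond order in the IAO basis, by charge the IAO charge.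

Where does the transition state lie? The transition state comes at 31% of the stretch of the path in which the bonds change. Look there at O4-C8 and N1-C7. 31% into the stretch of the path in which the bonds change, the electronic energy at B3LYP-D3(BJ)/def2-SVP in the gas phase stands at 28.7 kcal/mol above the complex of the two partners; O4-C8 is 2.19 Å long (bond order 0.25), N1-C7 is 2.04 Å long (0.36).

How high is the climb for the whole step? The climb comes out as a 28.7 kcal/mol barrier above the complex of the two partners, in electronic energy at B3LYP-D3(BJ)/def2-SVP in the gas phase. Beside it stands a 32.7 kcal/mol barrier above the complex of the two partners, in electronic energy at ωB97M-V/def2-TZVP//B3LYP-D3(BJ)/def2-SVP in the gas phase.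

How far have the bond changes come at the transition state? Judged by how far the bond changes have come at the transition state, 25% on average (under 40% early, over 60% late), the transition state is early; the per cent of the stretch says where it lies on the way, which is another measure. Along the path the bonds change in one stage.

Turn again to O4-C8 and N1-C7 as the path goes on. 73% into the stretch of the path in which the bonds change, the electronic energy at B3LYP-D3(BJ)/def2-SVP in the gas phase stands at 1.0 kcal/mol below the complex of the two partners; O4-C8 is 1.75 Å long (bond order 0.76), N1-C7 is 1.56 Å long (0.97). At 73% of that stretch the path is not yet at its end: the energy there lies 39.3 kcal/mol above the minimum at the product end of the path. The step carries a reaction energy of -40.3 kcal/mol between the minima at the two ends of the path, in electronic energy at B3LYP-D3(BJ)/def2-SVP in the gas phase.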